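The first thought on seeing `CC(C)[C:3]1=[C:5](Cl)[CH2:8][N:4]=[N:9][CH2:7]1>>CC(C)[C:3]([C:5](Cl)=[CH2:8])=[CH2:7].[N:4]#[N:9]` goes to the six-membered ring on the left, which holds a carbon-carbon double bond between C3 and C5 and a nitrogen-nitrogen double bond between N4 and N9, joined through the saturated carbons C7 and C8. The chlorine sits on C5 and the isopropyl group on C3, while C7 and C8 each carry two hydrogens. The step drawn here, read from left to right, is a retro-Diels-Alder loss of dinitrogen from a 3,6-dihydropyridazine to a diene. Read from the drawing, both C8-N4 and C7-N9 break. C8-C5 rises to a double bond, C3-C7 rises to a double bond, N4-N9 rises to a triple bond, and C5-C3 drops to a single bond. The two nitrogens leave as dinitrogen, and the chlorine and the isopropyl group stay on their carbons in the diene.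

The forecaster reasoned that the very strong triple bond of dinitrogen would make the step strongly downhill. The forecaster argued that such a driving force should place the saddle point early. It expected the two carbon-nitrogen bonds to be only modestly stretched at that point. The forecaster judged rings of this type to be fragile, and it expected a barrier below that of a comparable hydrocarbon step.

The geometry comes first, beginning with the bond between C8 and N4. The optimised structures have a C8-N4 distance of 1.50 Å at the reactant end of the path and a C8-N4 distance of 1.85 Å at the transition state. The forecast of 2.08 Å for C8-N4 was 0.23 Å too long. The second breaking bond, on the other side of the ring, has a C7-N9 distance of 1.50 Å at the reactant end of the path and a C7-N9 distance of 1.83 Å at the transition state. The forecast of 2.02 Å for C7-N9 was 0.19 Å too long. Set side by side, C8-N4 at the transition state, 1.85 Å, and C7-N9, 1.83 Å, are about the same.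

The electrons of these bonds are the next question. Here the bond orders are of Wiberg's kind, in the IAO basis and the charges are IAO charges, at B3LYP-D3(BJ)/def2-SVP. The two breaking bonds show a bond order of 0.57 for C8-N4 at the transition state and a bond order of 0.58 for C7-N9. The two carbon-carbon bonds that end up double carry a bond order of 1.29 for C8-C5 and a bond order of 1.27 for C3-C7. Between C5 and C3 stands a bond order of 1.49 for C5-C3, and between the nitrogens a bond order of 2.36 for N9-N4. In terms of progress, C8-N4 stands at 41% of its change in bond order, while C7-N9 stands at 40% of its change in bond order. The two breaking bonds have made 40% of their change in bond order on average, with a synchronicity of 0.99 at the transition state. On its position along the path, the blind forecast that the transition state would be early does not hold: this is a central transition state.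

The atoms at the ends of the breaking bonds come next. For the carbon of one bond, the calculation places C8 with a charge of -0.19 e at the reactant end of the path and C8 with a charge of -0.23 e at the transition state. Its nitrogen partner has N4 with a charge of -0.09 e at the reactant end of the path and N4 with a charge of -0.06 e at the transition state. The opposite carbon has C7 with a charge of -0.19 e at the reactant end of the path and C7 with a charge of -0.21 e at the transition state, and its partner has N9 with a charge of -0.09 e at the reactant end of the path and N9 with a charge of -0.06 e at the transition state.

The motion across the saddle point is the next thing to ask about. The computed structure has a single imaginary frequency of 540i cm-1. Within that mode, C8-N4 makes up 49% of the stretching of the two breaking bonds in the imaginary mode, and C7-N9 makes up 51% of the stretching of the two breaking bonds in the imaginary mode. At the transition state, C8-N4 and C7-N9 are about equally far along, and along the path C8-N4 and C7-N9 change together. The path runs in one stage.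

What remains is the energy of the step. Unless something else is named, an energy here is an electronic energy at ωB97M-V/def2-TZVP on geometries from B3LYP-D3(BJ)/def2-SVP in the gas phase, and a barrier is counted from the reactant at its lowest located minimum. For the overall change, the calculation arrives at a -34.4 kcal/mol reaction energy in electronic energy between the separate, relaxed molecules of the two sides at ωB97M-V/def2-TZVP//B3LYP-D3(BJ)/def2-SVP in the gas phase. The height of the climb can now be read across several methods. With the saddle point and the minima on both sides kept as optimised at B3LYP-D3(BJ)/def2-SVP, the barrier in electronic energy above the reactant at its lowest located minimum in the gas phase comes to 11.2 kcal/mol at B3LYP-D3(BJ)/def2-SVP, 10.7 kcal/mol at B3LYP-D3(BJ)/6-31G(d), 15.5 kcal/mol at PBE0-D3(BJ)/def2-SVP, 15.5 kcal/mol at ωB97X-D/6-311+G(d,p) and 14.3 kcal/mol at ωB97M-V/def2-TZVP. The blind forecast of 28.0 kcal/mol for the barrier in electronic energy above the reactant at its lowest located minimum at ωB97M-V/def2-TZVP//B3LYP-D3(BJ)/def2-SVP in the gas phase was 13.7 kcal/mol too high.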